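`CO[C@@H]1[C@@H]([N+](=O)[O-])[C@@H:7]2[C:9](=O)[O:6][C@H:3]1[CH:5]=[CH:1]2`

A: Start with the bridge. C9 is a carbonyl carbon, bonded to O6 and to the bridgehead C7, and O6 is bonded to the other bridgehead, C3. The carbon next to C7 carries the nitro group, the carbon next to C3 carries the methoxy group, and C1 and C5 are the alkene carbons that link C7 and C3 on the other side.

B: Write out the step.

A: As drawn, it is `CO[C@@H]1[C@@H]([N+](=O)[O-])[C@@H:7]2[C:9](=O)[O:6][C@H:3]1[CH:5]=[CH:1]2>>O=[C:9]=[O:6].CO[C@@H]1[C@@H]([N+](=O)[O-])[CH:7]=[CH:1][CH:5]=[CH:3]1`. The step drawn here, read from left to right, is a retro-Diels-Alder loss of carbon dioxide from the bicyclic adduct of a 2-pyrone and an alkene.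

B: Which bonds have to go?

A: C7-C9 breaks and C3-O6 breaks, and the bridge leaves as carbon dioxide. In the same step, O6-C9 rises to a double bond. C7-C1 and C5-C3 each rise to a double bond, and C1-C5 drops to a single bond.

B: What stays untouched?

A: The nitro and methoxy groups stay on their carbons, and the ring of six carbons stays closed. The saddle point and the minima on both sides were optimised at B3LYP-D3(BJ)/def2-SVP, and every other level is a single point on those structures.

B: So how high is the saddle point, how much does that number differ from level to level, and how far apart do the two sides stand? Begin with the level of the geometry.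

A: The level is B3LYP-D3(BJ)/def2-SVP in the gas phase, the energies are given in electronic energy and a barrier is counted from the reactant at its lowest located minimum, unless something else is named. The calculation finds a barrier of 32.8 kcal/mol above the reactant at its lowest located minimum, in electronic energy at B3LYP-D3(BJ)/def2-SVP in the gas phase.

B: Now the single points, one level at a time.

A: The series opens with a barrier of 33.3 kcal/mol above the reactant at its lowest located minimum, in electronic energy at B3LYP/def2-SVP//B3LYP-D3(BJ)/def2-SVP in the gas phase. The next single point keeps that functional, puts the dispersion term back and changes the basis set, with a barrier of 30.5 kcal/mol above the reactant at its lowest located minimum, in electronic energy at B3LYP-D3(BJ)/def2-TZVP//B3LYP-D3(BJ)/def2-SVP in the gas phase. Another functional on that basis set brings a barrier of 36.9 kcal/mol above the reactant at its lowest located minimum, in electronic energy at PBE0-D3(BJ)/def2-TZVP//B3LYP-D3(BJ)/def2-SVP in the gas phase. The remaining single point returns to the original basis set with a third functional, and there stands a barrier of 40.5 kcal/mol above the reactant at its lowest located minimum, in electronic energy at ωB97X-D/def2-SVP//B3LYP-D3(BJ)/def2-SVP in the gas phase.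

B: And the two sides of the reaction, in the same order?

A: The level of the geometry has a reaction energy of -4.4 kcal/mol between the separate, relaxed molecules of the two sides, in electronic energy at B3LYP-D3(BJ)/def2-SVP in the gas phase. Next comes a reaction energy of -10.6 kcal/mol between the separate, relaxed molecules of the two sides, in electronic energy at B3LYP/def2-SVP//B3LYP-D3(BJ)/def2-SVP in the gas phase. The series continues with a reaction energy of -11.3 kcal/mol between the separate, relaxed molecules of the two sides, in electronic energy at B3LYP-D3(BJ)/def2-TZVP//B3LYP-D3(BJ)/def2-SVP in the gas phase. After that stands a reaction energy of -2.0 kcal/mol between the separate, relaxed molecules of the two sides, in electronic energy at PBE0-D3(BJ)/def2-TZVP//B3LYP-D3(BJ)/def2-SVP in the gas phase. It closes with a reaction energy of -1.0 kcal/mol between the separate, relaxed molecules of the two sides, in electronic energy at ωB97X-D/def2-SVP//B3LYP-D3(BJ)/def2-SVP in the gas phase.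

B: Back to the barrier. How far does each level stand from the level of the geometry?

A: At B3LYP-D3(BJ)/def2-SVP, in electronic energy, the D3(BJ) dispersion term moves the barrier, counted from the reactant at its lowest located minimum, by 0.5 kcal/mol: the two values count as about the same. For the change of basis set, with B3LYP-D3(BJ)/def2-SVP as the reference, B3LYP-D3(BJ)/def2-TZVP//B3LYP-D3(BJ)/def2-SVP gives a barrier, counted from the reactant at its lowest located minimum, that is 2.3 kcal/mol lower, in electronic energy in the gas phase. Turning to the second functional, with B3LYP-D3(BJ)/def2-SVP as the reference, PBE0-D3(BJ)/def2-TZVP//B3LYP-D3(BJ)/def2-SVP gives a barrier, counted from the reactant at its lowest located minimum, that is 4.1 kcal/mol higher, in electronic energy in the gas phase. For the third, with B3LYP-D3(BJ)/def2-SVP as the reference, ωB97X-D/def2-SVP//B3LYP-D3(BJ)/def2-SVP gives a barrier, counted from the reactant at its lowest located minimum, that is 7.7 kcal/mol higher, in electronic energy in the gas phase.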